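Which bonds does the step below make and lose, between which atoms, and what stands at its reacting atoms? In `C[C@@H:2](c1ccc(C#N)cc1)[c:6]1[n:5][o:1][c:4](=O)[o:7]1>>C[C@@H:2](c1ccc(C#N)cc1)[N:5]=[C:6]=[O:7].O=[C:4]=[O:1]`, C2 carries a methyl group, a hydrogen and a benzene ring with a cyano group para to C2, and its fourth bond goes to C6, a carbon of the heterocycle. As drawn, from left to right, this step is a loss of carbon dioxide from a dioxazolone to an isocyanate (the Lossen type).

The reactant is the dioxazolone with its side chain. Its ring has five members: two carbons, one nitrogen and two oxygens, and a further oxygen stands outside the ring as a carbonyl oxygen. In that ring, C6 is bonded to N5 and O7, while C4, which bears the carbonyl oxygen, is bonded to O1 and O7; N5 and O1 are neighbours. C2-C6 is the one link between the ring and the side chain.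

The product side holds two separate molecules. One is the isocyanate, in which C2 is bonded to N5, and N5, C6 and O7 form the isocyanate group. The other is carbon dioxide, made up of C4, O1 and the carbonyl oxygen.

One new bond appears, C2-N5, and three are lost: C2-C6, N5-O1 and C4-O7. C2 passes from C6 to N5. C6-O7 rises to a double bond, and O1-C4 rises to a double bond. C2 is a stereocentre on both sides, and the drawing puts N5 at the position that C6 holds in the reactant.

Both levels are run on one set of geometries, from B3LYP-D3(BJ)/def2-SVP; by reaction energy is meant the difference between the separate, relaxed molecules of the two sides; all energies are electronic energies in the gas phase. At B3LYP-D3(BJ)/def2-SVP this step's reaction energy is -40.7 kcal/mol; at B3LYP-D3(BJ)/def2-TZVP it is -44.9 kcal/mol: a shift of -4.2 kcal/mol. Among the 256 steps counted for this class, shifts run from -4.5 kcal/mol to -3.5 kcal/mol in eight cases of ten, with a median of -3.9 kcal/mol; this step, one of those counted, lies inside that span. On a further step of the class, its reaction energy at B3LYP-D3(BJ)/def2-SVP less 3.9 kcal/mol stands for the one at B3LYP-D3(BJ)/def2-TZVP, with a margin of 0.6 kcal/mol, that span's farthest reach from its median; what the margin covers is the shift's spread among the counted steps, not the error of either level. For this step the rule yields -40.7 kcal/mol less 3.9 kcal/mol, that is -44.6 kcal/mol, against -44.9 kcal/mol at B3LYP-D3(BJ)/def2-TZVP; the difference, 0.3 kcal/mol, is inside the margin.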